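Let us start with what sits where on the board. In `C=C[C:7]#[N+:3][O-:9]` a vinyl group stands on C7, and C7 is joined by a triple bond to N3, which carries the formal positive charge and holds O9 with its formal negative charge. In `CO[C:2]#[CH:1]` a methoxy group stands on C2 and a single hydrogen on C1, and a triple bond joins these two carbons.

We write the whole step as `C=C[C:7]#[N+:3][O-:9].CO[C:2]#[CH:1]>>C=C[c:7]1[n:3][o:9][c:2](OC)[cH:1]1`.

The step drawn here, read from left to right, is a 1,3-dipolar cycloaddition of a nitrile oxide to an alkyne.

Now we read the arrow. C7 is joined to C1 on the right and O9 to C2, so a ring closes. The product `C=C[c:7]1[cH:1][c:2](OC)[o:9][n:3]1` holds a ring of five atoms, in the order C7, N3, O9, C2, C1. The vinyl group stays on C7 and the methoxy group stays on C2. C1, the carbon with the hydrogen, is the partner of C7, and C2, the carbon with the methoxy group, is the partner of O9. Still open on our board are the place of the transition state, its height, and the way the two new bonds change along the path.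

We need two conventions for what comes. For the energies, unless the sentence names something else, read every energy as electronic energy at B3LYP-D3(BJ)/def2-SVP in the gas phase and every barrier as measured from the complex of the two partners. For the bonds, the bond orders are of Wiberg's kind, in the IAO basis.

We walk from the reactant end towards the product end. Where on the path does the transition state lie?

The transition state lies at 16% of the stretch of the path in which the bonds change.

How far have the bond changes come at that saddle point?

Judged by how far the bond changes have come at the transition state, 16% on average (under 40% early, over 60% late), the transition state is early; the per cent of the stretch says where it lies on the way, which is another measure.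

And how high does it stand?

In the calculation the saddle point has a barrier of 15.1 kcal/mol at B3LYP-D3(BJ)/def2-SVP in the gas phase, in electronic energy, above the complex of the two partners. Beside it we place a barrier of 19.0 kcal/mol at ωB97M-V/def2-TZVP//B3LYP-D3(BJ)/def2-SVP in the gas phase, in electronic energy, above the complex of the two partners.

Let us keep our eyes on C7 and C1, and on O9 and C2, as we walk on.

Once 26% of the stretch of the path in which the bonds change lies behind, the electronic energy at B3LYP-D3(BJ)/def2-SVP in the gas phase has come to 13.0 kcal/mol above the complex of the two partners; C7-C1 measures 2.00 Å (bond order 0.47), O9-C2 measures 2.61 Å (0.20).

Do C7-C1 and O9-C2 change together, or one after the other?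

Along the path C7-C1 changes before O9-C2.

Where along the stretch does each of them stand at the midpoint of its own change?

C7-C1 reaches half of its change at 33% of the stretch of the path in which the bonds change, and O9-C2 reaches half of its change at 65% of that stretch.

The path has a single stage.

We turn once more to the same two pairs of atoms, C7 with C1 and O9 with C2, now at the far side of the stretch.

Once 99% of the stretch of the path in which the bonds change lies behind, the electronic energy at B3LYP-D3(BJ)/def2-SVP in the gas phase has come to 75.8 kcal/mol below the complex of the two partners; C7-C1 measures 1.45 Å (bond order 1.20), O9-C2 measures 1.44 Å (1.04).

The path goes on beyond the point at 99% of that stretch: the energy there is still 6.7 kcal/mol above the minimum at the product end of the path.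

The step as a whole comes with a -82.5 kcal/mol reaction energy at B3LYP-D3(BJ)/def2-SVP in the gas phase, in electronic energy, between the minima at the two ends of the path.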